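In `COC(=O)[C:8](C(C)=O)=[N+:6]=[N-:2].COC(=O)OC[C:5]#[CH:3]>>COC(=O)OC[C:5]1=[CH:3][C@@:8](C(C)=O)(C(=O)OC)[N:6]=[N:2]1` the diazo carbon C8 carries a methyl ester group and an acetyl group and is bonded to N6, which is bonded to the terminal N2. On the alkyne, C3 carries a hydrogen, and C5 carries a methylene group that bears the methyl carbonate. The step drawn here, read from left to right, is a 1,3-dipolar cycloaddition of a diazo compound to an alkyne. Two bonds form, C8-C3 and N2-C5. C3-C5 is drawn triple in the alkyne and double in the product, and C8-N6 goes from double to single. The product holds a five-membered ring, and the ring carbon bearing both carbonyl groups is quaternary.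

The forecaster reasoned that the ester and acetyl groups on C8 would stabilize the diazo compound and leave it a poor nucleophile. It reasoned that the carbonate-bearing group on C5 would activate the alkyne only weakly. The cycloaddition should then be slower than for a simple diazoalkane. The forecaster expected a mediocre frontier orbital match. It thought that bending the dipole and distorting the alkyne would cost enthalpy. For the overall energy change, the forecaster reasoned that exchanging pi bonds for two sigma bonds would release much energy. It judged that the quaternary ring carbon would keep the gain smaller than for a tautomerizable product. The forecaster assumed that the diazo reactant would give up its push-pull stabilization.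

For the figures that come next, unless something else is named, an energy here is an electronic energy at ωB97M-V/def2-TZVP on geometries from B3LYP-D3(BJ)/def2-SVP in the gas phase and a barrier is counted from the separated molecules. The calculation finds a 21.9 kcal/mol barrier at ωB97M-V/def2-TZVP//B3LYP-D3(BJ)/def2-SVP in the gas phase, in electronic energy, above the separated molecules. The blind forecast of 23.0 kcal/mol for the barrier in electronic energy above the separated molecules at ωB97M-V/def2-TZVP//B3LYP-D3(BJ)/def2-SVP in the gas phase lies 1.1 kcal/mol over the calculated value and counts as a hit.

The first correction brings a 22.6 kcal/mol barrier at ωB97M-V/def2-TZVP//B3LYP-D3(BJ)/def2-SVP in the gas phase, in electronic energy with zero-point energy, above the separated molecules. Next comes a 22.2 kcal/mol barrier at ωB97M-V/def2-TZVP//B3LYP-D3(BJ)/def2-SVP in the gas phase, in enthalpy, above the separated molecules. Free energy brings a 35.9 kcal/mol barrier at ωB97M-V/def2-TZVP//B3LYP-D3(BJ)/def2-SVP in the gas phase, in free energy (harmonic, 1 atm), above the separated molecules, and going from electronic energy to free energy (harmonic, 1 atm) at B3LYP-D3(BJ)/def2-SVP in the gas phase raises the barrier, counted from the separated molecules, by 14.0 kcal/mol. The treatment of low modes after Grimme places each vibration's entropy between that of a harmonic oscillator and that of a free rotor, the softer the vibration the closer to the rotor, while zero-point energy and enthalpy stay harmonic. With that treatment the result is a 36.9 kcal/mol barrier at ωB97M-V/def2-TZVP//B3LYP-D3(BJ)/def2-SVP in the gas phase, in free energy (low modes after Grimme, 1 atm), above the separated molecules. Under the other standard state one reaches a 35.0 kcal/mol barrier at ωB97M-V/def2-TZVP//B3LYP-D3(BJ)/def2-SVP in the gas phase, in free energy (low modes after Grimme, 1 M), above the separated molecules, and the harmonic treatment gives a 34.0 kcal/mol barrier at ωB97M-V/def2-TZVP//B3LYP-D3(BJ)/def2-SVP in the gas phase, in free energy (harmonic, 1 M), above the separated molecules.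

The two partners also meet in a complex, a minimum at the reactant end of the path. From there the calculation counts a 27.9 kcal/mol barrier at ωB97M-V/def2-TZVP//B3LYP-D3(BJ)/def2-SVP in the gas phase, in electronic energy, above the complex of the two partners, and the free-energy counterpart is a 29.8 kcal/mol barrier at ωB97M-V/def2-TZVP//B3LYP-D3(BJ)/def2-SVP in the gas phase, in free energy (low modes after Grimme, 1 M), above the complex of the two partners.

The path ends with a reaction energy of -32.2 kcal/mol at ωB97M-V/def2-TZVP//B3LYP-D3(BJ)/def2-SVP in the gas phase, in electronic energy, between the minima at the two ends of the path. It also shows a reaction energy of -27.4 kcal/mol at B3LYP-D3(BJ)/def2-SVP in the gas phase, in electronic energy, between the minima at the two ends of the path. The step has a reaction energy of -41.8 kcal/mol at ωB97M-V/def2-TZVP//B3LYP-D3(BJ)/def2-SVP in the gas phase, in electronic energy, between the separate, relaxed molecules of the two sides. The blind forecast of -36.0 kcal/mol for the reaction energy in electronic energy between the separate, relaxed molecules of the two sides at ωB97M-V/def2-TZVP//B3LYP-D3(BJ)/def2-SVP in the gas phase lies 5.8 kcal/mol over the calculated value.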